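What the forecaster could see were the structures, the bonds that change, the level, the medium and the question put to it; what it could not see was any number of the calculation. The reaction as drawn is `C[S:3][O:8][C@@H:9](c1ccc([N+](=O)[O-])cc1)[C:1]#[CH:6]>>C[S@:3]([CH:6]=[C:1]=[CH:9]c1ccc([N+](=O)[O-])cc1)=[O:8]`. The step drawn here, read from left to right, is a [2,3]-sigmatropic rearrangement of a propargylic sulfenate to an allenyl sulfoxide. In the reactant, S3 carries a methyl group and is bound to O8, and O8 is bound to C9. Besides O8, C9 bears a hydrogen, an aryl ring with a nitro group, and C1. C1 and C6 share the triple bond, and C6 is the terminal carbon. In the product, S3 is bound to C6 and to O8 as a double-bonded oxygen, while C6, C1 and C9 make up the allene. Two bonds are marked as forming or breaking: C6-S3 forms and C9-O8 breaks.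

The forecaster pictured S3 reaching over to C6 in a single cyclic arrangement of five atoms. The forecaster reasoned that a strong sulfur-oxygen double bond would replace a weak sulfur-oxygen single bond. The step should therefore run clearly downhill. The departing oxygen was thought to leave some positive charge on C9. The forecaster argued that the nitro group would withhold the help of the aryl ring and raise the barrier somewhat. The forecaster inferred a value for the barrier from the compact, highly ordered ring and the strongly downhill course. With the step downhill, the transition state should come early. The forecaster pictured the carbon-oxygen bond at C9 as stretched but still unbroken. The new bond between S3 and C6 would be long and only partly formed. The geometry should still resemble the sulfenate more than the allene sulfoxide. The forecaster guessed a length for each of these two bonds.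

For the energies, unless the sentence names something else, read every energy as free energy (harmonic, 1 M) at ωB97M-V/def2-TZVP on geometries from B3LYP-D3(BJ)/def2-SVP in the gas phase and every barrier as measured from the minimum at the reactant end of the path. The two structures are separated by a reaction energy of -7.0 kcal/mol between the minima at the two ends of the path, in free energy (harmonic, 1 M) at ωB97M-V/def2-TZVP//B3LYP-D3(BJ)/def2-SVP in the gas phase. The path from the sulfenate passes over a 20.7 kcal/mol barrier above the minimum at the reactant end of the path, in free energy (harmonic, 1 M) at ωB97M-V/def2-TZVP//B3LYP-D3(BJ)/def2-SVP in the gas phase. The blind forecast of 20.0 kcal/mol for the barrier in free energy (harmonic, 1 M) above the minimum at the reactant end of the path at ωB97M-V/def2-TZVP//B3LYP-D3(BJ)/def2-SVP in the gas phase turned out 0.7 kcal/mol too low, which counts as a hit.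

The geometry of the saddle point comes next. For the sulfur-carbon contact the optimised structure has C6-S3 at 2.59 Å at the transition state, against C6-S3 at 1.85 Å at the product end of the path. The blind forecast of 2.40 Å for C6-S3 at the transition state turned out 0.19 Å too short. The carbon-oxygen side of the ring pairs C9-O8 at 1.44 Å at the reactant end of the path with C9-O8 at 1.93 Å at the transition state. The forecast of 1.92 Å for C9-O8 turned out 0.01 Å too short, which counts as a hit.

Lengths give way to electronic measures. By bond order is meant the Wiberg bond order in the IAO basis, by charge the IAO charge, at B3LYP-D3(BJ)/def2-SVP. The calculation assigns the saddle point C6-S3 with a bond order of 0.24 at the transition state and C9-O8 with a bond order of 0.44. Beside these two stand C1-C9 with a bond order of 1.31, O8-S3 with a bond order of 1.14 and C6-C1 with a bond order of 2.54. The sulfur atom shows S3 with a charge of 0.33 e at the reactant end of the path beside S3 with a charge of 0.62 e at the transition state. Its oxygen partner shows O8 with a charge of -0.50 e at the reactant end of the path beside O8 with a charge of -0.64 e at the transition state. C6-S3 has covered 30% of the way to its product bond order, and C9-O8 has covered 52% of the way to its product bond order. On average the two forming and breaking bonds stand at 41% of their change in bond order, with a synchronicity of 0.72 at the transition state. Along the path the bonds change in one stage. As for the position of the saddle point along the path, the blind forecast that the transition state would be early does not hold: the transition state is central.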